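Here is the step, and start with the bonds that have to go: `COC(=O)[C:5]1=[C:6](C=O)[CH2:9][C:1](=O)[O:4][CH2:8]1>>COC(=O)[C:5]([C:6](C=O)=[CH2:9])=[CH2:8].O=[C:1]=[O:4]`. Two bonds must break, C9-C1 and C8-O4. And the bonds that have to be made? The drawn structures join no new pair of atoms: every other change happens between atoms that are bonded already.

The step drawn here, read from left to right, is a retro-hetero-Diels-Alder loss of carbon dioxide from a 3,6-dihydro-2-pyranone to a diene.

Walk round the reactant with me. The reactant, `COC(=O)[C:5]1=[C:6](C=O)[CH2:9][C:1](=O)[O:4][CH2:8]1`, is a six-membered ring. Going round it you pass C5, C6, C9, C1, O4 and C8, and then you are back at C5. C5 and C6 share the ring's carbon-carbon double bond; C5 carries the ester group and C6 the aldehyde group. C1 carries a carbonyl oxygen in addition to O4, and C9 and C8 are the two ring methylene carbons. What leaves the ring? Cut C9-C1 and C8-O4, and the unit made of C1, O4 and the carbonyl oxygen comes away as `O=C=O`, while the four carbons C8, C5, C6 and C9 remain as the chain of `C=C(C=O)C(=C)C(=O)OC`.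

One convention for all that comes: by bond order is meant the Wiberg bond order in the IAO basis, by charge the IAO charge. Now count the remaining changes off the two sides of the arrow. C9-C6 rises to a double bond, C5-C8 rises to a double bond, O4-C1 rises to a double bond, and C6-C5 drops to a single bond.

That leaves you with open questions. Where along the path does the transition state lie? How high is it? Which of the two breaking bonds has gone further there? Do they change one after the other, or in one stage? Let's walk the path and see.

Before any energy, a word on how we count: barriers are counted from the minimum at the reactant end of the path; unless something else is named they are given in electronic energy, in the gas phase, at B3LYP-D3(BJ)/def2-SVP. Your eye belongs on the two ring bonds that break. What do they look like partway along? 49% into the stretch of the path in which the bonds change, the electronic energy at B3LYP-D3(BJ)/def2-SVP in the gas phase stands at 43.2 kcal/mol above the minimum at the reactant end of the path; C9-C1 is 1.81 Å long (bond order 0.59), C8-O4 is 2.08 Å long (0.37).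

Where, then, is the top of the path? The transition state lies at 53% of the stretch of the path in which the bonds change, and judged by how far the bond changes have come, the transition state is central. How high is it? This step carries a barrier of 43.6 kcal/mol in electronic energy above the minimum at the reactant end of the path at B3LYP-D3(BJ)/def2-SVP in the gas phase. Right beside it stands a barrier of 48.8 kcal/mol in electronic energy above the minimum at the reactant end of the path at ωB97M-V/def2-TZVP//B3LYP-D3(BJ)/def2-SVP in the gas phase.

Now the two breaking bonds at that same spot. Which of them has gone further? At the transition state, C9-C1 is less advanced than C8-O4. Trace each one along the stretch: C8-O4 reaches half of its change at 43% of the stretch of the path in which the bonds change, and C9-C1 reaches half of its change at 55% of that stretch. Does the change come apart into separate stages? Along the path the bonds change in one stage.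

One more look, with the same two bonds under your eye. Where do C9-C1 and C8-O4 stand at the far edge of the stretch? 100% into the stretch of the path in which the bonds change, the electronic energy at B3LYP-D3(BJ)/def2-SVP in the gas phase stands at 22.0 kcal/mol above the minimum at the reactant end of the path; C9-C1 is 2.40 Å long (bond order 0.07), C8-O4 is 2.40 Å long (0.03). Note that the point at 100% of that stretch is not the path's end: its energy stands 21.1 kcal/mol above the minimum at the product end of the path. The calculation gives a reaction energy in electronic energy between the minima at the two ends of the path at B3LYP-D3(BJ)/def2-SVP in the gas phase that comes to 0.9 kcal/mol.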